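`[F:3][C:5][F:8].Clc1ccccc1[C:2]#[C:4]c1ccccc1`

Which bonds have to be made and which have to be broken among C2, C4 and C5? Read them off the reaction as drawn: `[F:3][C:5][F:8].Clc1ccccc1[C:2]#[C:4]c1ccccc1>>Clc1ccccc1[C:2]1=[C:4](c2ccccc2)[C@@:5]1([F:3])[F:8]`. The step drawn here, read from left to right, is an addition of a singlet carbene to an alkyne (a cyclopropene forms).

Take the left side. What is the small partner? It is the carbene, a single carbon, C5, that carries two fluorines, F3 and F8, and nothing else. You count two bonds at C5 as drawn. And the large partner? It is an alkyne, with C2 and C4 joined by a triple bond. What sits at each end? C4 carries a plain phenyl ring. C2 carries a benzene ring with a chlorine on the ring carbon next to the one joined to C2. You can tell the two ends of the alkyne apart by that chlorine.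

Now the list of changes. Two bonds form, C5-C2 and C5-C4, and C5 is the one atom that goes into both of them. What happens to C2-C4? It is a triple bond on the left and a double bond on the right. Does anything break? As drawn, no: every atom of the two partners is still there in the product. F3-C5 and C5-F8 are drawn as single bonds on both sides. What is new on the right? A ring of three carbons, C2, C4 and C5, with the double bond inside it; C5 is now a ring carbon bearing its two fluorines, and C2 and C4 each keep their aryl group.

On geometries from B3LYP-D3(BJ)/def2-SVP throughout: electronic energies in the gas phase, with barriers from the complex of the two partners. The two molecules first bind to a complex that lies 4.9 kcal/mol below them at B3LYP-D3(BJ)/def2-SVP; from the separated molecules the saddle point stands at 0.7 kcal/mol: the barriers here count from the complex, where the climb starts. Keep basis-set superposition in mind: with a double-zeta basis, partners that sit close use each other's basis functions, so the complex and the saddle point both come out a few kcal/mol too low relative to the separated molecules. Between B3LYP-D3(BJ)/def2-SVP and ωB97M-V/def2-TZVP this step's barrier moves by +3.8 kcal/mol: from 5.6 kcal/mol to 9.4 kcal/mol. For that change the class's median is +3.5 kcal/mol over 111 steps computed alike; eight of ten lie between +2.4 kcal/mol and +5.5 kcal/mol; this step lies inside that span. For a next step of this class computed alike: add the class's median to the barrier at B3LYP-D3(BJ)/def2-SVP and allow for 2.0 kcal/mol: in eight of ten or more of these steps the sum lay that near the barrier at ωB97M-V/def2-TZVP. This step's own sum, 9.1 kcal/mol, misses its barrier at ωB97M-V/def2-TZVP by 0.3 kcal/mol: within the allowance; without the median added the miss is 3.8 kcal/mol; this step is one of the 111 steps counted.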